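Start with the groups on the reacting atoms, and read them off the reaction as drawn: `Clc1cccc([C:8](=[O:7])[SiH3:9])c1>>Clc1cccc([C:8][O:7][SiH3:9])c1`. As drawn, from left to right, this step is a 1,2-shift of silicon from carbon to oxygen in an acylsilane. What sits on C8 in the reactant? It has three neighbours: O7 through a double bond, Si9 through a single bond, and a benzene ring through a single bond. How is that ring substituted? It has six carbons, one bearing C8, one bearing a chlorine at the meta position, and the other four bearing hydrogen. And Si9? It bears C8 and three hydrogens, a plain silyl group with no other substituent. O7 has C8 as its one neighbour. You will find no formal charge in either structure, and both hold the same atoms, so you are looking at two isomers.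

Where do the two structures differ? All the changes lie among C8, O7 and Si9. Si9-O7 is a new bond. Si9-C8 breaks. C8-O7 drops to a single bond. The benzene ring, its chlorine and the three hydrogens on Si9 stand unchanged on both sides, and so does the bond that joins C8 to the ring.

What, then, is new in the product? O7 now links C8 and Si9 through two single bonds. Si9 bears O7 and its three hydrogens. C8 bears just two neighbours, O7 and the ring, and carries no hydrogen: as drawn, it is a carbene carbon.

In this class one molecule passes through the saddle point; level, geometries and harmonic frequencies: B3LYP-D3(BJ)/def2-SVP, gas phase; both barriers count from the reactant at its lowest located minimum. Zero-point energy is what a molecule's vibrations keep at absolute zero; a barrier takes in its change from starting point to saddle point. 35.5 kcal/mol in electronic energy, 35.1 kcal/mol with zero-point energy: a correction of -0.4 kcal/mol. 81 reactions counted for the class: a median correction of -0.7 kcal/mol, four in five between -1.1 kcal/mol and -0.4 kcal/mol. Among these reactions a correction of -0.7 kcal/mol brought the electronic barrier to the one with zero-point energy, within a margin of 0.4 kcal/mol, in at least four cases in five. 35.5 kcal/mol less 0.7 kcal/mol leaves 34.8 kcal/mol; computed: 35.1 kcal/mol; the gap, 0.3 kcal/mol, lies inside the margin.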